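`C[C:5]1([OH:6])CC[CH2:8][CH2:2]1`

A methyl group and a hydroxyl group sit on C5, a ring carbon of the tertiary alcohol methylcyclopentanol, in `C[C:5]1([OH:6])CC[CH2:8][CH2:2]1>>C[C:5](CC[CH:8]=[CH2:2])=[O:6].[H][H]`; next to C5 stands the ring methylene C2, and next to C2 the ring methylene C8. A hydrogen-hydrogen bond forms, a carbon-carbon bond breaks, a carbon-hydrogen bond breaks, a hydrogen-oxygen bond breaks, a carbon-carbon single bond becomes a double bond and a carbon-oxygen single bond becomes a double bond: this step and the other members of its class, steps that start from one molecule, taken from two public data sets and computed anew, share this pattern of bonds. The class takes in which changing bonds share an atom and leaves out all else in a structure; in size the members go up to 8 non-hydrogen atoms. The ring of this alcohol has five carbons: C5, C2, C8 and two methylene carbons that link C8 back to C5. O6 carries H6, and C8 carries H8 beside one further hydrogen. Three bonds break: O6-H6, C8-H8 and the ring bond C5-C2. One bond forms, H6-H8, between the hydrogens taken from O6 and C8, and it makes up the second product, dihydrogen. At the saddle point the reacting atoms form a ring of six atoms: C5, O6, H6, H8, C8 and C2. In the organic product, an open-chain unsaturated ketone, C5-O6 is the double bond of the ketone group, whose carbon C5 bears the methyl group, and C8-C2 is the double bond of a terminal alkene with C2 as its methylene end. Barriers from the minimum at the reactant end of the path, in electronic energy, in the gas phase, on geometries optimised at B3LYP-D3(BJ)/def2-SVP. 84.9 kcal/mol at B3LYP-D3(BJ)/def2-SVP, 94.8 kcal/mol at ωB97M-V/def2-TZVP: this step's barrier moves by +9.9 kcal/mol between the two. In its class, 42 steps computed alike, the same change comes to +9.6 kcal/mol in the median and to between +7.9 kcal/mol and +10.5 kcal/mol in eight of ten: this step lies inside that span. The barrier at ωB97M-V/def2-TZVP of a next step computed alike is estimated by its barrier at B3LYP-D3(BJ)/def2-SVP with the class's median added, give or take 1.7 kcal/mol: in the class itself that held for eight of ten or more of the steps. This step's own two misses: 9.9 kcal/mol with nothing added, 0.3 kcal/mol with the median added (94.5 kcal/mol against 94.8 kcal/mol); the second is within the allowance. The 42 steps counted include this step.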